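Let us begin with what the four paths share. You have the same two molecules every time: the diene `FC(F)(F)[C:9]([CH:1]=[CH2:5])=[CH2:8]`, which carries a trifluoromethyl group on C9, and the alkene `C[C:7]([N+](=O)[O-])=[CH2:3]`, whose C7 bears both a methyl group and a nitro group while C3 is a plain methylene end. In each path the reacting atoms form a ring of six atoms at the transition state, two new carbon-carbon bonds are made, and a cyclohexene comes out. Inside the diene, C5-C1 drops to a single bond, C9-C8 drops to a single bond, and C1-C9 rises to a double bond; in the alkene, C7-C3 drops to a single bond.

Where is the fork? It lies in which end of the diene meets which end of the alkene. On the two meta paths, C5-C3 forms and C8-C7 forms, giving `C[C@@:7]1([N+](=O)[O-])[CH2:3][CH2:5][CH:1]=[C:9](C(F)(F)F)[CH2:8]1`. On the two para paths the alkene is turned round: C5-C7 forms and C8-C3 forms, giving `C[C@]1([N+](=O)[O-])CC=C(C(F)(F)F)CC1`. Each of these pairings comes in an endo and an exo variant. That leaves you with questions. How long are the new bonds at each saddle point? How far have they come? How high is each barrier?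

Take the endo meta path to start. The optimised saddle point has 2.15 Å for C5-C3 and 2.44 Å for C8-C7 at the transition state of the endo meta path. Turn to the exo meta path, and you find 2.13 Å for C5-C3 and 2.43 Å for C8-C7 at the transition state of the exo meta path. Now the para pairing. In the endo para geometry, C8-C3 at the transition state of the endo para path, 2.11 Å, is shorter than C5-C7, 2.51 Å. In its exo partner, C5-C7 at the transition state of the exo para path, 2.48 Å, is longer than C8-C3, 2.09 Å.

Lengths are one measure; how far has the bonding itself changed? A word on the measure: bond orders are Wiberg bond orders in the IAO basis, at B3LYP-D3(BJ)/def2-SVP. For the endo para path, at the transition state of the endo para path, C5-C7 is less advanced than C8-C3, and the structure shows a synchronicity of 0.70 at the transition state of the endo para path. For the exo para path, at the transition state of the exo para path, C5-C7 is less advanced than C8-C3, with a synchronicity of 0.72 at the transition state of the exo para path. The meta pair comes with a synchronicity of 0.76 at the transition state of the endo meta path and a synchronicity of 0.77 at the transition state of the exo meta path. And where along the way do these saddle points sit? In the calculation, the transition state is early in all four paths. As one example, the two forming bonds have made 33% of their change in bond order on average at the transition state of the exo meta path.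

Now you need energies, and a convention for them: unless something else is named, an energy here is an electronic energy at ωB97M-V/def2-TZVP on geometries from B3LYP-D3(BJ)/def2-SVP in the gas phase, and a barrier is counted from the separated molecules. What does ring formation give back? Here is the list, in rising order of the reaction energy in electronic energy between the separate, relaxed molecules of the two sides at ωB97M-V/def2-TZVP//B3LYP-D3(BJ)/def2-SVP in the gas phase: the endo meta path, -52.6 kcal/mol, and the endo para path, -52.6 kcal/mol, and the exo meta path, -52.6 kcal/mol, and the exo para path, -52.6 kcal/mol, about the same. The barriers of all four paths come next, in rising order of the barrier in electronic energy above the separated molecules at ωB97M-V/def2-TZVP//B3LYP-D3(BJ)/def2-SVP in the gas phase: the exo meta path, 16.0 kcal/mol, and the exo para path, 16.1 kcal/mol, and the endo para path, 16.6 kcal/mol, and the endo meta path, 16.8 kcal/mol, about the same. The spread among them is a range of 0.8 kcal/mol between the lowest and the highest value of the barrier in electronic energy above the separated molecules at ωB97M-V/def2-TZVP//B3LYP-D3(BJ)/def2-SVP in the gas phase in the series.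

Which pairs are worth setting side by side? Look at the two meta paths: the barrier in electronic energy above the separated molecules at ωB97M-V/def2-TZVP//B3LYP-D3(BJ)/def2-SVP in the gas phase of the endo meta path and that of the exo meta path lie 0.8 kcal/mol apart, which counts as about the same. Then look at the two exo paths: the barrier in electronic energy above the separated molecules at ωB97M-V/def2-TZVP//B3LYP-D3(BJ)/def2-SVP in the gas phase of the exo para path and that of the exo meta path lie 0.1 kcal/mol apart, which counts as about the same. As for a verdict, the exo meta path and the exo para path lie too close to name a winner.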